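Question: which bonds change in `C[C@H:8]1[CH:9]=[C:2](c2ccc(Br)cc2)[CH2:4][S:7]1(=O)=O>>C/[CH:8]=[CH:9]\[C:2](c1ccc(Br)cc1)=[CH2:4].O=[S:7]=O`, and how high is the barrier of this step?

The bonds to be broken are C8-S7 and C4-S7; no bond forms between atoms that are apart in the reactant. Three further bonds change their order along the carbon chain: C8-C9 rises to a double bond, C2-C4 rises to a double bond, and C9-C2 drops to a single bond.

The reactant `C[C@H:8]1[CH:9]=[C:2](c2ccc(Br)cc2)[CH2:4][S:7]1(=O)=O` shows where this list comes from. It is a five-membered ring made of S7, C8, C9, C2 and C4. S7 carries two oxygen atoms, each drawn with a double bond, and its two remaining bonds go to C8 and C4. C8 carries a methyl group and one hydrogen, and it is the one stereocentre of the molecule. C9 carries one hydrogen and is joined to C2 by the ring double bond as drawn. C2 carries the para-bromophenyl group, and C4 is a methylene group. The four carbons C8, C9, C2 and C4 thus form an unbroken chain whose two ends are held by S7.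

Cut both links to S7, and the sulfur leaves with its two oxygens as sulfur dioxide, `O=S=O`. The chain remains as the diene `[CH2:4]=[C:2](/[CH:9]=[CH:8]\C)c1ccc(Br)cc1`, with double bonds at C8-C9 and C2-C4 and a single bond at C9-C2. In that diene as drawn, the methyl group on C8 and the atom C2 stand cis across C8-C9, and C4 is a terminal methylene group. C8 is no stereocentre in the diene. The para-bromophenyl group stays on C2, and its own bonds undergo no change. One neutral molecule thus gives two neutral molecules.

How high is the saddle point on the way from the ring to these two products?

Each number in a solvent rests on single points at the gas-phase geometries, in electronic energy at B3LYP-D3(BJ)/def2-SVP, and is set against the gas phase; the barrier is counted from the minimum at the reactant end of the path; up to 0.5 kcal/mol counts as about the same.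

In the calculation, this step has a barrier of 23.9 kcal/mol in the gas phase.

With the conductor-like model, acetonitrile raises the barrier by 1.7 kcal/mol; toluene raises it by 1.0 kcal/mol.

With SMD, acetonitrile raises the barrier by 1.8 kcal/mol; toluene raises it by 0.9 kcal/mol.

The conductor-like model and SMD lie within 0.5 kcal/mol of each other in the barrier, for each solvent.

By charge is meant the IAO charge.

The labelled atoms are, as drawn, S7 and the ring carbons C8, C9, C2 and C4, and at them C8-S7 and C4-S7 break, C8-C9 and C2-C4 rise to double bonds, and C9-C2 drops to a single bond.

Signs aside, the labelled atoms bear 0.64 e less charge at the transition state than at the reactant end of the path.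

In every 100 steps computed alike whose labelled atoms bear over 0.10 e less charge, signs aside, at the transition state, acetonitrile in the conductor-like model lowers the barrier in 31, raises it in 33 and leaves it about the same in 36: this step belongs to the 33 with the higher barrier; in SMD acetonitrile raises this step's barrier. On the same geometries the more reliable ωB97M-V/def2-TZVP gives this step a gas-phase barrier of 37.8 kcal/mol.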